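In the imine `Cc1ccc(/[CH:7]=[N:8]/C)cc1`, C7 bears one hydrogen and an aryl ring with a methyl group para to C7, and N8 bears a methyl group. In the partner `[NH:1]=[NH:3]`, N1 carries H1 and N3 carries H3, and the two nitrogens share a double bond. The whole step is drawn as `[NH:1]=[NH:3].Cc1ccc(/[CH:7]=[N:8]/C)cc1>>Cc1ccc([CH2:7][NH:8]C)cc1.[N:1]#[N:3]`.

As drawn, from left to right, this step is a transfer of two hydrogens from cis-diimide to an imine.

The drawing tells which bonds must change. H1 moves from N1 to C7, and H3 moves from N3 to N8. So H1-C7 and H3-N8 form, while H1-N1 and N3-H3 break. C7-N8 drops to a single bond, and N1-N3 rises to a triple bond.

What might one look for from these structures alone? The forecaster reasoned that the new nitrogen-nitrogen triple bond would give a strong driving force and that the transition state should come early. It pictured the imine carbon as the electrophilic end. The hydrogen bound for carbon would behave more like a hydride, and the hydrogen bound for nitrogen would behave more like a proton. The forecaster concluded that H1-C7 would change before N3-H3 and that the path would still run in one stage. The forecaster thought that the polar imine should bring the barrier somewhat below that for carbon-carbon double bonds.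

Now the path itself. What follows is electronic energy at B3LYP-D3(BJ)/def2-SVP in the gas phase wherever nothing else is named, with each barrier counted from the complex of the two partners. Charges are IAO charges and bond orders are Wiberg bond orders in the IAO basis. The atoms to watch are H1 and H3: 2% into the stretch of the path in which the bonds change, the electronic energy at B3LYP-D3(BJ)/def2-SVP in the gas phase stands at 1.3 kcal/mol above the complex of the two partners; H1-C7 is 1.98 Å long (bond order 0.06), H3-N8 is 1.73 Å long (0.13), H1-N1 is 1.07 Å long (0.84), N3-H3 is 1.08 Å long (0.79).

Where does the transition state lie? The transition state comes at 39% of the stretch of the path in which the bonds change. On its position, the blind forecast that the transition state would be early holds: the four forming and breaking bonds have made 25% of their change in bond order at the transition state, on average: by that measure (under 40% early, over 60% late) it is early; where it lies on the way, in per cent of the stretch, is another measure.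

How high is the climb to it? The calculation gives a barrier in electronic energy above the complex of the two partners at ωB97M-V/def2-TZVP//B3LYP-D3(BJ)/def2-SVP in the gas phase that comes to 10.0 kcal/mol. The path's own profile has a barrier in electronic energy above the complex of the two partners at B3LYP-D3(BJ)/def2-SVP in the gas phase that comes to 3.9 kcal/mol. The blind forecast of 18.0 kcal/mol for the barrier in electronic energy above the complex of the two partners at B3LYP-D3(BJ)/def2-SVP in the gas phase lies 14.1 kcal/mol over the calculated value.

How many stages does the path have? The blind forecast that the path would run in one stage holds: the path runs in one stage.

Do the two bonds at H1 move in step? Along the path H1-N1 and H1-C7 change together.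

And what of the sequence across the two hydrogens? The blind forecast that H1-C7 would change before N3-H3 along the path stays open: the calculation does not settle it.

The bonds to watch next are H1-N1 and N3-H3: 96% into the stretch of the path in which the bonds change, the electronic energy at B3LYP-D3(BJ)/def2-SVP in the gas phase stands at 44.9 kcal/mol below the complex of the two partners; H1-C7 is 1.11 Å long (bond order 0.86), H3-N8 is 1.01 Å long (0.86), H1-N1 is 1.87 Å long (0.05), N3-H3 is 1.86 Å long (0.05).

The point at 96% of that stretch is not the path's end: its energy stands 14.1 kcal/mol above the minimum at the product end of the path. The calculation gives a reaction energy of -59.0 kcal/mol in electronic energy between the minima at the two ends of the path at B3LYP-D3(BJ)/def2-SVP in the gas phase.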